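What happens in the step `C[Se@:7](=[O:9])[C:6]1(C)CC[CH2:3]1>>C[Se:7][OH:9].C[C:6]1=[CH:3]CC1`, and how high is its barrier? The step drawn here, read from left to right, is a selenoxide syn elimination. The reactant `C[Se@:7](=[O:9])[C:6]1(C)CC[CH2:3]1` is a selenoxide built on a four-membered carbon ring. The selenium atom Se7 carries a methyl group and a doubly bonded oxygen, O9, and is attached to the ring at C6. Besides Se7, C6 bears a methyl group and has C3 as a ring neighbour. C3 is a ring methylene, and one of its two hydrogens is H3. O9 takes H3: H3-O9 forms and H3-C3 breaks. C6-Se7 breaks in the same step. The hydrocarbon product `C[C:6]1=[CH:3]CC1` is a cyclobutene: C3-C6 is its new double bond, with a methyl group on C6 and one hydrogen on C3. The selenium product `C[Se:7][OH:9]` has Se7 singly bonded to O9, and O9 bears the former H3. The geometries come from B3LYP-D3(BJ)/def2-SVP; the barriers, electronic energies in the gas phase, count from the reactant at its lowest located minimum. The barrier of this step: 20.8 kcal/mol at B3LYP-D3(BJ)/def2-SVP; 29.2 kcal/mol at ωB97M-V/def2-TZVP; the move, +8.4 kcal/mol. Computed alike, 151 steps of its class show a median move of +7.8 kcal/mol; eight of ten are found in the span from +6.2 kcal/mol to +9.4 kcal/mol: this step lies inside that span. The barrier at ωB97M-V/def2-TZVP of a next step computed alike is estimated by its barrier at B3LYP-D3(BJ)/def2-SVP with the class's median added, give or take 1.6 kcal/mol: it held in eight of ten or more of these steps. Before anything is added, this step's two barriers stand 8.4 kcal/mol apart; counting the median in, the sum is 28.6 kcal/mol, the distance 0.6 kcal/mol: within the allowance. The 151 steps counted do not include this step.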